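Start with the groups in the drawn step: `NC(=O)/[C:1](=[CH:6]\CCCC[CH:3]=[CH2:2])[CH:7]=[CH2:9]>>NC(=O)[C:1]1=[CH:7][CH2:9][CH2:2][C@H:3]2CCCC[C@H:6]21`. C1 carries the amide group and stands between C6 and C7. C6 carries one hydrogen and a chain of four methylene groups, and the far end of that chain is C3. C3 is double-bonded to C2, a methylene end. C9 is the other methylene end, double-bonded to C7. So C6, C1, C7 and C9 make up the diene, and C3 and C2 make up the alkene at the end of the tether.

The step drawn here, read from left to right, is an intramolecular Diels-Alder reaction.

Two bonds form: C6-C3 and C9-C2. C1-C7 rises to a double bond, while C6-C1, C7-C9 and C3-C2 each drop to a single bond. The product has two six-membered rings sharing C6-C3. One ring holds the four methylene groups, the other holds C1, C7, C9 and C2, and the amide group stays on C1. At the saddle point the ring fusion at C6-C3 is cis.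

Note to self: the saddle point and the minima on both sides were optimised at B3LYP-D3(BJ)/def2-SVP in the gas phase, and every other level here is a single point on those geometries. Open questions: how high is the barrier at the geometry's own level? What does it come to at the other levels, and what does the dispersion term do to it? And the reaction energy?

Convention for these notes: unless something else is named, an energy here is an electronic energy at B3LYP-D3(BJ)/def2-SVP in the gas phase and a barrier is counted from the reactant at its lowest located minimum. The geometry's own level comes first, and the calculation has a barrier that comes to 21.6 kcal/mol in electronic energy above the reactant at its lowest located minimum at B3LYP-D3(BJ)/def2-SVP in the gas phase. For the step as a whole there is a reaction energy that comes to -43.3 kcal/mol in electronic energy between the reactant and the product, each at its lowest located minimum at B3LYP-D3(BJ)/def2-SVP in the gas phase.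

Now the single points, beginning with the level that keeps the basis set of the geometry's own level. Here the step has a barrier that comes to 26.7 kcal/mol in electronic energy above the reactant at its lowest located minimum at B3LYP/def2-SVP//B3LYP-D3(BJ)/def2-SVP in the gas phase. Beside it stands a reaction energy that comes to -40.1 kcal/mol in electronic energy between the reactant and the product, each at its lowest located minimum at B3LYP/def2-SVP//B3LYP-D3(BJ)/def2-SVP in the gas phase. At B3LYP-D3(BJ)/def2-SVP, in electronic energy, the D3(BJ) dispersion term lowers the barrier, counted from the reactant at its lowest located minimum, by 5.1 kcal/mol.

The last single point swaps the basis set. On those geometries the step then shows a barrier that comes to 26.6 kcal/mol in electronic energy above the reactant at its lowest located minimum at B3LYP/6-31G(d)//B3LYP-D3(BJ)/def2-SVP in the gas phase. Its companion for the whole step is a reaction energy that comes to -40.1 kcal/mol in electronic energy between the reactant and the product, each at its lowest located minimum at B3LYP/6-31G(d)//B3LYP-D3(BJ)/def2-SVP in the gas phase. Going from B3LYP-D3(BJ)/def2-SVP to B3LYP/6-31G(d)//B3LYP-D3(BJ)/def2-SVP, in electronic energy in the gas phase, raises the barrier, counted from the reactant at its lowest located minimum, by 5.0 kcal/mol.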